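`c1cc([c:6]([NH:7][C:3]([c:1]2[nH]c3ccccc3[cH:2]2)=[O:8])[c:5](O)c1)-c1nc2c(cccc2C(=O)O)o1`

I begin at the carboxylic acid. It sits on the benzene ring of a benzoxazole, beside the fused carbon that carries the ring nitrogen. The oxazole carbon between oxygen and nitrogen bears another benzene ring. On that ring, C5 holds a hydroxyl and its neighbour C6 holds N7. N7 carries H7 and C3. C3 carries O8 and C1, and C1 belongs to an indole, bonded to C2 and to the indole nitrogen. C3-N7 is my moving part. The motion is a turn about the bond from carbon to nitrogen in an N-aryl amide. A forecast stands before the numbers. Behind both energies and geometries stands OrbMol v2, which is a neural network potential.

The forecaster had the structures, the kind of step and a remark on the starting form, and no number. It read the start as the usual secondary amide arrangement, with C6 beside O8 and H7 pointing away, and it saw that arrangement reinforced: H7 reached the benzoxazole ring nitrogen, the hydroxyl on C5 reached O8, and the two contacts held the aryl ring against the amide plane in an unusually deep minimum. It reasoned that turning about C3-N7 broke the amide resonance, yet the anilide nitrogen already shared electrons with the ring and the indole fed the carbonyl, which made the intrinsic cost somewhat lower than for a simple amide. It then added to that cost, as both hydrogen bonds were lost along the path and the doubly ortho-substituted ring had to pass the indole or the oxygen. It judged the end form, with H7 beside O8 and the aryl group facing the indole, the less favoured arrangement, with the ring forced to twist and the hydroxyl left with at most a weaker partner. At the saddle it pictured nitrogen going pyramidal and C3-N7 stretching toward a single bond.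

Now the calculation. Values are gas-phase electronic energy, counted from the first minimum. I find a climb of 12.3 kcal/mol to the saddle point. The barrier belongs to a single initial conformer. On the barrier the forecaster gave 23.0 kcal/mol, which is 10.7 kcal/mol too high. I also read a return barrier of 8.5 kcal/mol. The end lies 3.8 kcal/mol above the start. The guess of 11.0 kcal/mol for the end minus the start lay 7.2 kcal/mol too high.

I follow the torsions. The torsion angle O8-C3-N7-C6 goes from about 0° at the outset to -83° at the top and to about -170° at the finish. The torsion angle O8-C3-N7-H7 passes from about 150° through 63° at the top to about 25°. The side of O8 is held by C6 at the outset and by H7 at the finish. At the top C6 and H7 straddle the carbonyl plane and lean toward O8.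

Now the bond itself. C3-N7 passes from 1.38 Å through 1.43 Å at the top to 1.37 Å. The guess for the axis at the saddle point, 1.44 Å, proved 0.01 Å too long. At the top the sum of the three bond angles at N7 comes to about 350°; it is 351° at the outset and 359° at the finish.

I look outward. A turn about N7-C6 comes with the motion. The departure from flat about N7-C6 reads about 20° at the top, against about 60° at the outset and about 50° at the finish. C3-C1 turns as well on the way. The twist about C3-C1 (zero when flat) reads about 5° at the top, against about 10° at the outset and about 25° at the finish. C3-C1 is 1.48 Å at the outset, 1.46 Å at the top and 1.48 Å at the finish.

I keep the origin of these energies in mind. OrbMol v2 was fitted to ωB97M-V/def2-TZVPD. I look at N7 again. Only one of the two paths over the top was followed.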